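Let us begin with what the forecaster could see and what it could not. It had the structures, the list of bonds that change, the level and the medium; it had no energy, no length and no bond order from the calculation. We put the same drawing on the board: `Cl[C:6]1=[C:2](C2OCCO2)[O:9][C:4](=[O:7])[C:3]1=[O:1]>>[O+:7]#[C-:4].Cl[C:6]([C:2](C1OCCO1)=[O:9])=[C:3]=[O:1]`. The step drawn here, read from left to right, is a loss of carbon monoxide from a furan-2,3-dione to an alpha-oxoketene.

Let us walk round the ring as drawn. It has five atoms: C6, C2, O9, C4 and C3. C6 carries the chlorine and C2 carries the dioxolane ring, and these two carbons share the ring double bond. C4 bears the carbonyl oxygen O7 and C3 bears the carbonyl oxygen O1, so C3 and C4 are two adjacent carbonyl carbons. O9 links C2 to C4. Reading across the arrow, we see two bonds break, O9-C4 and C4-C3, and none forms as drawn. C4 leaves with O7 as carbon monoxide, and C4-O7 rises to a triple bond. In the fragment left behind, O9-C2 rises to a double bond, C3-C6 rises to a double bond, and C6-C2 drops to a single bond. C3 with O1 is now the ketene end, and C2 with O9 is the new carbonyl.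

Now the reasoning from the structures alone. The forecaster reasoned that a bond between two carbonyl carbons would be weak, so C4-C3 should stretch a long way at the transition state. It reasoned that O9-C4 would be a stiffer acyl bond steadied by the oxygen lone pair, so it should be stretched but still clearly interacting. The forecaster expected carbon monoxide to be a very stable fragment and the ketene fragment to be reasonably stabilised. It concluded that the enthalpy change should be only mildly uphill, and that the transition state would sit central between the two ends. The forecaster judged that the step would need forcing heat, and it inferred its number for the barrier from that.

We turn to the calculation and start with the height of the climb. Barriers are counted from the minimum at the reactant end of the path; unless something else is named they are given in enthalpy, in the gas phase, at ωB97M-V/def2-TZVP//B3LYP-D3(BJ)/def2-SVP. With that convention the calculation arrives at a barrier of 28.3 kcal/mol in enthalpy above the minimum at the reactant end of the path at ωB97M-V/def2-TZVP//B3LYP-D3(BJ)/def2-SVP in the gas phase. The blind forecast of 32.0 kcal/mol for the barrier in enthalpy above the minimum at the reactant end of the path at ωB97M-V/def2-TZVP//B3LYP-D3(BJ)/def2-SVP in the gas phase lies 3.7 kcal/mol over the calculated value. The step as a whole carries a reaction energy in enthalpy between the minima at the two ends of the path at ωB97M-V/def2-TZVP//B3LYP-D3(BJ)/def2-SVP in the gas phase that comes to 14.3 kcal/mol.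

Back to the ring, and to the carbon-oxygen bond on the board. The ring starts from O9-C4 measuring 1.39 Å at the reactant end of the path, and the optimised structure has O9-C4 measuring 2.15 Å at the transition state. The forecast of 1.80 Å for O9-C4 is 0.35 Å shorter than the calculated value. The carbon-carbon bond comes next. Here the ring starts from C4-C3 measuring 1.56 Å at the reactant end of the path, and the computed structure has C4-C3 measuring 2.13 Å at the transition state. The forecast of 2.10 Å for C4-C3 is 0.03 Å shorter than the calculated value and counts as a hit.

Next we ask how much bonding is left in each place. By bond order is meant the Wiberg bond order in the IAO basis, by charge the IAO charge, at B3LYP-D3(BJ)/def2-SVP. The two breaking bonds stand at a bond order of 0.20 for O9-C4 at the transition state and a bond order of 0.31 for C4-C3. The departing carbon monoxide shows a bond order of 2.43 for C4-O7. On the fragment left behind we find a bond order of 1.63 for O9-C2, a bond order of 1.42 for C3-C6 and a bond order of 1.17 for C6-C2. The ketene end has a bond order of 1.99 for C3-O1.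

The charges let us follow the atoms one at a time. C4 carries a charge of 0.47 e on C4 at the reactant end of the path, then a charge of 0.26 e on C4 at the transition state. O9 carries a charge of -0.32 e on O9 at the reactant end of the path, then a charge of -0.41 e on O9 at the transition state. C3 carries a charge of 0.30 e on C3 at the reactant end of the path, then a charge of 0.43 e on C3 at the transition state.

Then the sequence of events on the board. Along the path the bonds change in one stage, and along the path O9-C4 changes before C4-C3. The path reaches a synchronicity of 0.89 at the transition state.

How far have the two breaking bonds come? O9-C4 has made 80% of its change in bond order at the transition state, and C4-C3 has made 64% of its change in bond order. On average the two breaking bonds stand at 72% of their change in bond order. The blind forecast that the transition state would be central does not hold: this is a late transition state.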